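Student: When the nitrogen in this molecule closes onto the far end of the enol chain, where along the way does the new bond appear, and how high is the climb?

Tutor: Start with the ring of four atoms in which everything happens. In the reactant `C=C(/[CH:7]=[CH:9]\O)[N:3](C)N`, N3 is attached to a carbon that also carries a methylene group. That carbon is bonded to C7, and C7 is double-bonded to C9, the carbon that bears the hydroxyl group. So N3, its carbon, C7 and C9 make a chain of four atoms, and the two ends of the chain are N3 and C9. The nitrogen also holds a methyl group and an amino group.

Now look at the product, `C=C1[CH-:7][C@@H:9](O)[N@+:3]1(C)N`. The ends of the chain are joined: N3-C9 forms, and a four-membered ring closes. N3 now has four bonds and is drawn with a positive charge. C7 is drawn with a negative charge, and C9-C7 drops to a single bond. The methylene group stays outside the ring, and C9 keeps its hydroxyl group.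

That leaves three questions for the calculation. How far has N3-C9 come at each place on the way? Where does the transition state lie? How high is the barrier?

Two conventions come before any number. For the bonds, charges are IAO charges and bond orders are Wiberg bond orders in the IAO basis. For the energies, unless something else is named, an energy here is an electronic energy at B3LYP-D3(BJ)/def2-SVP in the gas phase, and a barrier is counted from the minimum at the reactant end of the path.

Let us walk the path from the reactant end and keep our eyes on the gap between N3 and C9. Near the middle, the calculation gives this state of the closing ring: 51% into the stretch of the path in which the bonds change, the electronic energy at B3LYP-D3(BJ)/def2-SVP in the gas phase stands at 59.8 kcal/mol above the minimum at the reactant end of the path; N3-C9 is 2.05 Å long (bond order 0.36).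

Where is the top of the path? According to the calculation, the transition state lies at 60% of the stretch of the path in which the bonds change. As for its character, judged by how far the bond changes have come, the transition state is central. Does anything interrupt the way, such as a resting place between reactant and product? The calculation finds that the path has a single stage.

Now for the height. At the top the calculation gives a 60.6 kcal/mol barrier in electronic energy above the minimum at the reactant end of the path at B3LYP-D3(BJ)/def2-SVP in the gas phase. On the same geometries, the second method gives a 59.0 kcal/mol barrier in electronic energy above the minimum at the reactant end of the path at ωB97M-V/def2-TZVP//B3LYP-D3(BJ)/def2-SVP in the gas phase.

Beyond the top, look at the same pair of atoms once more, close to the product end, and read both the distance and the energy that the closed ring still carries. There the calculation finds that 97% into the stretch of the path in which the bonds change, the electronic energy at B3LYP-D3(BJ)/def2-SVP in the gas phase stands at 54.2 kcal/mol above the minimum at the reactant end of the path; N3-C9 is 1.70 Å long (bond order 0.71).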